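`O=C[C:5](=[CH2:6])[CH2:9][S:1][C:2]#[N:7]>>O=C[C:5]([CH2:6][N:7]=[C:2]=[S:1])=[CH2:9]`

`C1CC1[C:5](=[CH2:6])[CH2:9][S:1][C:2]#[N:7]>>C1CC1[C:5]([CH2:6][N:7]=[C:2]=[S:1])=[CH2:9]`

Each of the two reactions drawn here, read from left to right, is a [3,3]-sigmatropic rearrangement of an allylic cyanate or thiocyanate to an isocyanate or isothiocyanate.

A single group separates these two structures: the formyl member has a formyl group on C5, and the cyclopropyl member has a cyclopropyl group on that carbon. Each starting material is an allylic thiocyanate. C5 is the middle carbon of a three-carbon allyl unit, with C6 as its bare methylene end and C9 as the methylene that carries sulfur S1. From S1 the chain runs on to the cyano group, C2 and N7. In both members the bond N7-C6 forms and S1-C9 breaks, and the six atoms S1, C2, N7, C6, C5 and C9 make up the reacting ring. C5-C6 drops to a single bond, while C9-C5 and C2-S1 each rise to a double bond, and N7-C2 drops to a double bond. The changed group stands on C5, an atom in neither the forming nor the breaking bond, and C5 is next to both C6 and C9. Each product is an allylic isothiocyanate, with N7 on C6 and C9 as the methylene end.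

Both members' barriers are counted from the reactant at its lowest located minimum; no lower barrier is named where the two lie within 1.0 kcal/mol; each structure is the one optimised at B3LYP-D3(BJ)/def2-SVP, whatever the level of its energy; the numbers compared are electronic energies in the gas phase.

At B3LYP/def2-SVP, the formyl member has a barrier of 21.5 kcal/mol and the cyclopropyl member one of 20.0 kcal/mol; between the two lies a gap of 1.5 kcal/mol, the cyclopropyl member being the lower.

The formyl member comes to a barrier of 20.1 kcal/mol at B3LYP-D3(BJ)/def2-SVP, the cyclopropyl member to one of 18.6 kcal/mol: the two lie 1.5 kcal/mol apart, and the cyclopropyl member has the lower barrier.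

From B3LYP/def2-SVP to B3LYP-D3(BJ)/def2-SVP the formyl member's barrier moves by -1.4 kcal/mol and the cyclopropyl member's by -1.4 kcal/mol: taken as the cyclopropyl member's barrier less the formyl member's, the gap is -1.5 kcal/mol before the change and after, the same to the tenth.

Across 206 counted pairs of 148 reactions in this class, a single barrier moves by a median of 1.5 kcal/mol, the gap of a pair by a median of 0.5 kcal/mol, signs left aside; eight of ten gaps stay within 1.2 kcal/mol; where the gap is called at B3LYP/def2-SVP, in 144 pairs, the order holds at B3LYP-D3(BJ)/def2-SVP in 132, turns in none and is too close to call in 12; this pair is one of those counted.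

For a further pair of this class, take the gap at B3LYP/def2-SVP as the estimate of the gap at B3LYP-D3(BJ)/def2-SVP, usually to within 1.2 kcal/mol; a barrier by itself moves by 1.5 kcal/mol in the median, at least twice as far as a gap (0.5 kcal/mol); the 1.2 kcal/mol comes from the spread of the gaps' moves and says nothing of the error of either level.

This pair's own move of the gap, 0.0 kcal/mol, lies within the 1.2 kcal/mol that covers eight cases of ten; and the order stands: the lower barrier is the cyclopropyl member's at B3LYP/def2-SVP and at B3LYP-D3(BJ)/def2-SVP.

How often such an estimate holds was counted on some computed cases of the class; for further cases it may hold less often.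

B3LYP-D3(BJ)/def2-SVP puts the barriers too low: on the same geometries ωB97M-V/def2-TZVP gives 27.9 kcal/mol for the formyl member and 27.0 kcal/mol for the cyclopropyl member.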